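Question: for the addition `[CH:9]#[N+:5][O-:1].CC(=O)O[CH:2]=[C:4](C)C>>CC(=O)O[C@H:2]1[CH:9]=[N:5][O:1][C:4]1(C)C`, what would one foresee from the drawn structures alone, and what does the calculation give for the geometry, the position and the height of the transition state?

The forecaster could see the two reactants, the product, the list of bonds that change, and the level and medium asked for. It could see no energy, no length and no bond order. As drawn, partner A is `[CH:9]#[N+:5][O-:1]`, which bears O1, N5 and C9, and partner B is `CC(=O)O[CH:2]=[C:4](C)C`, which bears C2 and C4. In partner A the three labelled atoms stand in a row, with a formal negative charge on O1 and a formal positive charge on N5. In partner B the acetoxy group and a hydrogen sit on C2, and two methyl groups sit on C4. C9-C2 forms and O1-C4 forms, so a ring closes, and the product holds a ring of five atoms in which C4 is joined to the ring oxygen.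

The forecaster reasoned that C9 would act as the electrophilic end of partner A and would engage the hydrogen-bearing C2 readily. It thought that O1 would find the approach to the fully substituted C4 harder, so the oxygen contact was expected to be the longer of the two at the saddle point. For the barrier, the forecaster argued that the two methyl groups on C4 should add something to the climb. It reasoned also that partner A was small and reactive and that partner B was activated, so that the climb from the complex should stay moderate. The forecaster judged that both new bonds would still be long at the saddle point, and it concluded that the transition state would come early on an energy-releasing path.

Now the calculation. In it, the path has a single stage, and the reacting atoms make a ring of five atoms at the saddle point. The optimised saddle point has C9-C2 at 2.17 Å at the transition state. On this carbon-carbon distance, the forecast of 2.15 Å for C9-C2 is 0.02 Å shorter than the calculated value and counts as a hit. The oxygen contact appears as O1-C4 at 2.39 Å. The forecast of 2.45 Å for O1-C4 is 0.06 Å longer than the calculated value and counts as a hit.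

How far have the bonds come? A word on terms: by bond order is meant the Wiberg bond order in the IAO basis, by charge the IAO charge, at B3LYP-D3(BJ)/def2-SVP. Computed in this way, C9-C2 has covered 32% of the way to its product bond order at the transition state, and O1-C4 has covered 22% of the way to its product bond order. For the pair, the two forming bonds have made 27% of their change in bond order on average. Regarding the position on the path, the blind forecast that the transition state would be early holds: the transition state is early.

The height remains. As convention, what follows is electronic energy at ωB97M-V/def2-TZVP on geometries from B3LYP-D3(BJ)/def2-SVP in the gas phase wherever nothing else is named, with each barrier counted from the complex of the two partners. The path ends with a reaction energy in electronic energy between the minima at the two ends of the path at ωB97M-V/def2-TZVP//B3LYP-D3(BJ)/def2-SVP in the gas phase that comes to -43.7 kcal/mol. The climb to the saddle point comes out as a barrier in electronic energy above the complex of the two partners at ωB97M-V/def2-TZVP//B3LYP-D3(BJ)/def2-SVP in the gas phase that comes to 21.5 kcal/mol. Against this number, the blind forecast of 11.0 kcal/mol for the barrier in electronic energy above the complex of the two partners at ωB97M-V/def2-TZVP//B3LYP-D3(BJ)/def2-SVP in the gas phase lies 10.5 kcal/mol under the calculated value.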